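Which bonds have to be made and broken in `C[C:4]1([OH:1])C(O[CH:7]=[O:3])C[CH2:9]1>>C[C:4](C1C[CH2:9][CH:7]([OH:3])O1)=[O:1]`, and what barrier does this step carry? This step is classed by the bonds that change in it: a carbon-carbon bond forms, a hydrogen-oxygen bond forms, a carbon-carbon bond breaks, a hydrogen-oxygen bond breaks, a carbon-oxygen single bond becomes a double bond and a carbon-oxygen double bond becomes a single bond; the other members are steps that start from one molecule, taken from two public data sets and computed anew, that share this pattern. The sorting looks at the changing bonds and at which of them share an atom, at nothing beyond in the molecule; the members hold up to 10 non-hydrogen atoms.

C7-C9 and O3-H1 have to be made; C9-C4 and O1-H1 have to be broken. The reactant is a cyclobutane ring with four carbons. C4 in that ring bears a methyl group and the hydroxyl group O1-H1, and its ring neighbour on one side is the methylene carbon C9. The ring neighbour on the other side bears the oxygen of a formate ester, whose carbon C7 carries one hydrogen and the double bond to O3. C9-C4 breaks and the four-membered ring opens. C7-C9 is the new carbon-carbon bond. H1 leaves O1 and ends on O3. C4-O1 rises to a double bond, and C7-O3 drops to a single bond. At the saddle point the reacting atoms C4, O1, H1, O3, C7 and C9 form a ring of six atoms. New in the product is a five-membered ring with one oxygen in it: C7 now bears the hydroxyl group O3-H1 beside that ring oxygen, and C4 is the carbonyl carbon of an acetyl group on the ring carbon at the other side of the oxygen.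

B3LYP-D3(BJ)/def2-SVP, gas phase, for energies, geometries and harmonic frequencies alike; in this class one molecule passes through the saddle point, and both barriers count from the minimum at the reactant end of the path. To the electronic barrier is added the change in zero-point energy, the energy that a molecule's vibrations keep even at absolute zero. This step's barrier is 62.5 kcal/mol in electronic energy and 58.4 kcal/mol with zero-point energy: a correction of -4.1 kcal/mol. 162 steps counted for the class: a median correction of -3.3 kcal/mol, four in five between -4.6 kcal/mol and -2.2 kcal/mol; this step's correction lies inside that range. To estimate a further step of this class, take 3.3 kcal/mol off its electronic barrier and expect to be within 1.3 kcal/mol, as for at least four in five counted steps. The rule's answer for this step is 59.2 kcal/mol, the calculated barrier 58.4 kcal/mol; they part by 0.8 kcal/mol: inside the margin.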